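`Br[C:5]([CH:6]=[CH2:2])=[CH2:4].c1cc(C[CH:7]=[O:3])ccn1`

The ring: C2, C6, C5, C4, O3 and C7, six atoms, exo at the transition state in both members. Both reactions take the same aldehyde, `O=CCc1ccncc1`, and a diene carrying a halogen. Bromo member: `Br[C:5]([CH:6]=[CH2:2])=[CH2:4].c1cc(C[CH:7]=[O:3])ccn1>>Br[C:5]1=[CH:6][CH2:2][C@H:7](Cc2ccncc2)[O:3][CH2:4]1`. Fluoro member: `F[C:5]([CH:6]=[CH2:2])=[CH2:4].c1cc(C[CH:7]=[O:3])ccn1>>F[C:5]1=[CH:6][CH2:2][C@@H:7](Cc2ccncc2)[O:3][CH2:4]1`.

Reading the drawings: C2-C7 forms and C4-O3 forms, two new bonds that close the ring. Around that ring, C7-O3 drops to a single bond, C5-C4 drops to a single bond, C2-C6 drops to a single bond, and C6-C5 rises to a double bond.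

What varies is the group on C5 and nothing else: bromine in one member, fluorine in the other. No new bond ends on C5. It sits right next to C4, the atom that takes on O3, and C6 stands between it and C2.

Questions for later me. What does swapping the halogen do to the barrier? Does C4-O3, the new bond beside the change, look any different at the transition state? What about C2-C7, across the ring? And what sits on C4 itself?

Energies now: energies are given in electronic energy at ωB97M-V/def2-TZVP//B3LYP-D3(BJ)/def2-SVP in the gas phase and a barrier is counted from the separated molecules, unless something else is named. Going from the bromo member to the fluoro member raises the barrier in electronic energy above the separated molecules at ωB97M-V/def2-TZVP//B3LYP-D3(BJ)/def2-SVP in the gas phase by 2.4 kcal/mol, from 25.4 kcal/mol to 27.8 kcal/mol.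

On to the transition states, where charges come in too, and the charges are IAO charges and the bond orders are of Wiberg's kind, in the IAO basis, at B3LYP-D3(BJ)/def2-SVP. Take C4-O3 to begin with, the bond whose carbon end is attached to C5. Here the two members are about the same in the C4-O3 distance, the charge on C2, the charge on C7 and the charge on O3, all at the transition state. Then C2-C7: the bromo member has C2-C7 at 2.06 Å at the transition state of the bromo member, and the fluoro member has C2-C7 at 2.03 Å at the transition state of the fluoro member. Along the path, the transition state is central in both members.

Where does each step end? In the calculation, the reaction energy in electronic energy between the separate, relaxed molecules of the two sides at ωB97M-V/def2-TZVP//B3LYP-D3(BJ)/def2-SVP in the gas phase for the fluoro member, -27.5 kcal/mol, is higher than that for the bromo member, -30.0 kcal/mol.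

Back to the atom beside the change, C4, where the charge on C4 at the transition state of the fluoro member, -0.17 e, is more negative than that at the transition state of the bromo member, -0.13 e.

Does the charge on C4 at the transition state go along with the barrier in this pair?

In this pair the lower barrier in electronic energy above the separated molecules at ωB97M-V/def2-TZVP//B3LYP-D3(BJ)/def2-SVP in the gas phase goes with the less negative charge on C4 at the transition state.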